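Here is what we have on the board, `N[NH:5][CH:1]1O[CH:2]1[CH:3]=[CH2:7]>>N/[N:5]=[CH:1]\O/[CH:2]=[CH:3]/[CH3:7]`, and we begin with the groups on the reacting atoms. C1 and C2 are the two carbons of a three-membered epoxide ring, closed by the oxygen. C1 carries the hydrazino group through N5, and N5 holds H5. C2 carries the vinyl group, with its double bond between C3 and C7.

Now we read across the arrow. C7-H5 forms, N5-H5 breaks, and C1-C2 breaks. C1-N5 rises to a double bond, C2-C3 rises to a double bond, and C7-C3 drops to a single bond. The oxygen stays bonded to both C1 and C2, now as a link between two unsaturated fragments. The reacting atoms H5, N5, C1, C2, C3 and C7 form a ring of six atoms at the transition state.

What would we guess from the drawing alone? The forecaster reasoned that opening the epoxide ring would pay back much of the cost of the climb. It thought that the lone pair on N5 would push into the forming C1-N5 double bond. It assumed that N5-H5 would stretch more easily than a bond from carbon to hydrogen. These features should pull the barrier well down. The forecaster reasoned that ring opening and lone-pair push both act on C1-C2, so C1-C2 should change ahead of the hydrogen transfer. H5 would still sit largely on N5 at the saddle point. The forecaster pictured a single concerted passage with no intermediate. The saddle point should lie roughly midway in overall progress.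

We turn now to the calculation. What follows is electronic energy at B3LYP-D3(BJ)/def2-SVP in the gas phase wherever nothing else is named, with each barrier counted from the minimum at the reactant end of the path. We also fix one term: by bond order is meant the Wiberg bond order in the IAO basis, by charge the IAO charge.

How high is the climb? The calculation gives a barrier in electronic energy above the minimum at the reactant end of the path at B3LYP-D3(BJ)/def2-SVP in the gas phase that comes to 42.8 kcal/mol. Beside it stands a barrier in electronic energy above the minimum at the reactant end of the path at ωB97M-V/def2-TZVP//B3LYP-D3(BJ)/def2-SVP in the gas phase that comes to 49.9 kcal/mol. On the height, the blind forecast of 28.0 kcal/mol for the barrier in electronic energy above the minimum at the reactant end of the path at B3LYP-D3(BJ)/def2-SVP in the gas phase came out 14.8 kcal/mol too low.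

Where does the transition state lie? The transition state comes at 23% of the stretch of the path in which the bonds change. Let us watch C7-H5, N5-H5 and C1-C2 as we walk along the path. 23% into the stretch of the path in which the bonds change, the electronic energy at B3LYP-D3(BJ)/def2-SVP in the gas phase stands at 42.8 kcal/mol above the minimum at the reactant end of the path; C7-H5 is 1.33 Å long (bond order 0.53), N5-H5 is 1.48 Å long (0.38), C1-C2 is 1.56 Å long (0.77). The forecast that H5 would still sit largely on N5 at the saddle point does not hold: there H5 is already bonded more to C7 than to N5. The blind forecast that the transition state would be central holds: judged by how far the bond changes have come, the transition state is central.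

Do these bonds change together or one after the other? The forecast that C1-C2 would change before C7-H5 along the path does not hold: along the path C7-H5 changes before C1-C2. For two of them we can name the place: C7-H5 is half changed at 21% of the stretch of the path in which the bonds change, and C1-C2 is half changed at 52% of that stretch. The blind forecast that the path would run in one stage holds: along the path the bonds change in one stage.

Back on the path, we keep our eyes on C1-C2. 49% into the stretch of the path in which the bonds change, the electronic energy at B3LYP-D3(BJ)/def2-SVP in the gas phase stands at 32.9 kcal/mol above the minimum at the reactant end of the path; C7-H5 is 1.13 Å long (bond order 0.86), N5-H5 is 1.96 Å long (0.08), C1-C2 is 1.68 Å long (0.50). At 49% of that stretch the path is not yet at its end: the energy there lies 59.7 kcal/mol above the minimum at the product end of the path. The whole step comes out with a reaction energy in electronic energy between the minima at the two ends of the path at B3LYP-D3(BJ)/def2-SVP in the gas phase that comes to -26.8 kcal/mol.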